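Bonds to make and break in `C[B:6](C)[C:2](C)(C)[C:7](C1OCCO1)=[O:1]>>C[B:6](C)[O:1][C:7](C1OCCO1)=[C:2](C)C`: B6-O1 forms and B6-C2 breaks. The step drawn here, read from left to right, is a 1,3-shift of boron from carbon to oxygen in an alpha-boryl ketone. Reading the drawing, boron B6 carries two methyl groups and starts out bonded to C2. C2 also carries two methyl groups and is bonded to the carbonyl carbon C7. C7 holds a five-membered ring with two oxygens, and the drawing leaves that ring untouched. Along the way, C2-C7 rises to a double bond and C7-O1 drops to a single bond.

The saddle point and the minima on both sides were optimised at B3LYP-D3(BJ)/def2-SVP; every other level in these notes is a single point on those geometries. How high is the barrier for taking boron across to O1? How far does that number differ from level to level? And what does the reaction energy come to at each one?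

Here the level is B3LYP-D3(BJ)/def2-SVP in the gas phase, energies are told in electronic energy and a barrier is measured from the reactant at its lowest located minimum, save where something else is named.

Boron's trip from C2 to O1 faces a barrier that comes to 11.4 kcal/mol above the reactant at its lowest located minimum, in electronic energy at B3LYP-D3(BJ)/def2-SVP in the gas phase. The single points begin with a barrier that comes to 10.7 kcal/mol above the reactant at its lowest located minimum, in electronic energy at B3LYP/6-31G(d)//B3LYP-D3(BJ)/def2-SVP in the gas phase. Next stands a barrier that comes to 10.8 kcal/mol above the reactant at its lowest located minimum, in electronic energy at B3LYP/def2-SVP//B3LYP-D3(BJ)/def2-SVP in the gas phase. The run goes on with a barrier that comes to 8.8 kcal/mol above the reactant at its lowest located minimum, in electronic energy at M06-2X/6-31G(d)//B3LYP-D3(BJ)/def2-SVP in the gas phase. Then comes a barrier that comes to 8.6 kcal/mol above the reactant at its lowest located minimum, in electronic energy at PBE0-D3(BJ)/def2-SVP//B3LYP-D3(BJ)/def2-SVP in the gas phase. The final single point gives a barrier that comes to 9.8 kcal/mol above the reactant at its lowest located minimum, in electronic energy at PBE0-D3(BJ)/def2-TZVP//B3LYP-D3(BJ)/def2-SVP in the gas phase.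

Now the whole step, from reactant to product. The geometry's own level has a -26.1 kcal/mol reaction energy between the reactant and the product, each at its lowest located minimum, in electronic energy at B3LYP-D3(BJ)/def2-SVP in the gas phase. The single points start with a -27.8 kcal/mol reaction energy between the reactant and the product, each at its lowest located minimum, in electronic energy at B3LYP/6-31G(d)//B3LYP-D3(BJ)/def2-SVP in the gas phase. Next comes a -28.3 kcal/mol reaction energy between the reactant and the product, each at its lowest located minimum, in electronic energy at B3LYP/def2-SVP//B3LYP-D3(BJ)/def2-SVP in the gas phase. After that stands a -25.8 kcal/mol reaction energy between the reactant and the product, each at its lowest located minimum, in electronic energy at M06-2X/6-31G(d)//B3LYP-D3(BJ)/def2-SVP in the gas phase. Then the calculation has a -24.7 kcal/mol reaction energy between the reactant and the product, each at its lowest located minimum, in electronic energy at PBE0-D3(BJ)/def2-SVP//B3LYP-D3(BJ)/def2-SVP in the gas phase. The final entry is a -24.2 kcal/mol reaction energy between the reactant and the product, each at its lowest located minimum, in electronic energy at PBE0-D3(BJ)/def2-TZVP//B3LYP-D3(BJ)/def2-SVP in the gas phase.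

Now the shifts, each single point held against the geometry's own level, in the same order. Set against B3LYP-D3(BJ)/def2-SVP, B3LYP/6-31G(d)//B3LYP-D3(BJ)/def2-SVP moves the barrier, counted from the reactant at its lowest located minimum, by 0.7 kcal/mol: the two values count as about the same; both barriers are in electronic energy in the gas phase. For the dispersion term on its own, at B3LYP-D3(BJ)/def2-SVP, in electronic energy, the D3(BJ) dispersion term moves the barrier, counted from the reactant at its lowest located minimum, by 0.6 kcal/mol: the two values count as about the same. Next in the order, set against B3LYP-D3(BJ)/def2-SVP, M06-2X/6-31G(d)//B3LYP-D3(BJ)/def2-SVP lowers the barrier, counted from the reactant at its lowest located minimum, by 2.6 kcal/mol; both barriers are in electronic energy in the gas phase. After that, set against B3LYP-D3(BJ)/def2-SVP, PBE0-D3(BJ)/def2-SVP//B3LYP-D3(BJ)/def2-SVP lowers the barrier, counted from the reactant at its lowest located minimum, by 2.8 kcal/mol; both barriers are in electronic energy in the gas phase. To close, set against B3LYP-D3(BJ)/def2-SVP, PBE0-D3(BJ)/def2-TZVP//B3LYP-D3(BJ)/def2-SVP lowers the barrier, counted from the reactant at its lowest located minimum, by 1.6 kcal/mol; both barriers are in electronic energy in the gas phase.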